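`COC(=O)C[N+:7](=[CH2:9])[O-:5].CC/[CH:3]=[CH:8]/C`

Five atoms make the ring in which the bonds change: O5, N7, C9 from one partner, C8 and C3 from the other. The step as drawn: `COC(=O)C[N+:7](=[CH2:9])[O-:5].CC/[CH:3]=[CH:8]/C>>CC[C@@H:3]1[O:5][N:7](CC(=O)OC)[CH2:9][C@H:8]1C`.

As drawn, from left to right, this step is a 1,3-dipolar cycloaddition of a nitrone to an alkene.

Reading the labels: C9 is the methylene end of the nitrone, O5 is the oxygen on N7, and N7 also carries the side chain with the ester group. On the alkene, C8 bears the methyl group and C3 the ethyl group. Two bonds form: C9-C8 and O5-C3. C9-N7 drops to a single bond, and so does C8-C3. The saddle point is the endo one, with methyl as the reference group on the alkene.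

Open questions for this step. How high is the climb to the saddle point? From which starting point is it counted? What do other levels make of the same geometries? What does a continuum medium do to the climb? Where does the step end?

Convention for these notes: energies are given in electronic energy at ωB97M-V/def2-TZVP//B3LYP-D3(BJ)/def2-SVP in the gas phase and a barrier is counted from the separated molecules, unless something else is named. The calculation gives the step a 12.6 kcal/mol barrier above the separated molecules, in electronic energy at ωB97M-V/def2-TZVP//B3LYP-D3(BJ)/def2-SVP in the gas phase.

The partners can also start from their complex, the minimum at the reactant end of the path. Taken from there, the same saddle point has a 17.4 kcal/mol barrier above the complex of the two partners, in electronic energy at ωB97M-V/def2-TZVP//B3LYP-D3(BJ)/def2-SVP in the gas phase. The distance between the two starting points also has a figure at the level of the geometry.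

Counted from the complex of the two partners the barrier in electronic energy at B3LYP-D3(BJ)/def2-SVP in the gas phase is 7.5 kcal/mol higher than counted from the separated molecules. One caution: in a basis of this size each partner borrows the other's basis functions once the two are close, which lowers the complex and the transition state by a few kcal/mol against the separated molecules (basis-set superposition).

Now the same structures, with only the energy method changed. The barrier in electronic energy above the separated molecules in the gas phase, always with the saddle point and the minima on both sides as optimised at B3LYP-D3(BJ)/def2-SVP, comes to 6.7 kcal/mol at B3LYP-D3(BJ)/def2-SVP, 5.7 kcal/mol at PBE0-D3(BJ)/def2-SVP, 10.1 kcal/mol at PBE0-D3(BJ)/def2-TZVP, 9.3 kcal/mol at ωB97X-D/def2-SVP and 12.6 kcal/mol at ωB97M-V/def2-TZVP. Two of these are worth writing down as shifts. Set against B3LYP-D3(BJ)/def2-SVP, PBE0-D3(BJ)/def2-TZVP//B3LYP-D3(BJ)/def2-SVP raises the barrier, counted from the separated molecules, by 3.4 kcal/mol; both barriers are in electronic energy in the gas phase. Set against B3LYP-D3(BJ)/def2-SVP, ωB97X-D/def2-SVP//B3LYP-D3(BJ)/def2-SVP raises the barrier, counted from the separated molecules, by 2.6 kcal/mol; both barriers are in electronic energy in the gas phase.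

Last, the continuum media: two solvents, two models each. The barrier, counted from the separated molecules, rises by 4.0 kcal/mol on the way from the gas phase into a conductor-like polarizable continuum model of acetonitrile, at B3LYP-D3(BJ)/def2-SVP, in electronic energy, and the barrier, counted from the separated molecules, rises by 4.2 kcal/mol on the way from the gas phase into the SMD (solvation model based on density) continuum model of acetonitrile, at B3LYP-D3(BJ)/def2-SVP, in electronic energy. For the second solvent, the barrier, counted from the separated molecules, rises by 2.1 kcal/mol on the way from the gas phase into a conductor-like polarizable continuum model of toluene, at B3LYP-D3(BJ)/def2-SVP, in electronic energy, and the barrier, counted from the separated molecules, rises by 2.8 kcal/mol on the way from the gas phase into the SMD (solvation model based on density) continuum model of toluene, at B3LYP-D3(BJ)/def2-SVP, in electronic energy.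

Where does the path lead? The ring closes with a -26.0 kcal/mol reaction energy between the minima at the two ends of the path, in electronic energy at B3LYP-D3(BJ)/def2-SVP in the gas phase. The step ends with a -32.4 kcal/mol reaction energy between the minima at the two ends of the path, in electronic energy at ωB97M-V/def2-TZVP//B3LYP-D3(BJ)/def2-SVP in the gas phase.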